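What can be trusted before any energy is quoted? Only the structures: `CC(=O)[CH:4]=[N+:7]=[N-:8].COC[CH:5]=[S:3]>>COC[C@@H:5]1[N:8]=[N:7][C@H:4](C(C)=O)[S:3]1`. On the left, C4 carries one hydrogen and a carbonyl group with a methyl group on it. C4 is double-bonded to N7, which bears a formal positive charge, and the end atom N8 bears a formal negative charge. In the other reactant, C5 is double-bonded to S3 and carries one hydrogen and a methylene group with a methoxy group on it.

As drawn, from left to right, this step is a 1,3-dipolar cycloaddition of a diazo compound to a thiocarbonyl group.

Two bonds form, C4-S3 and N8-C5. In the product a ring of five atoms holds S3, C4, N7, N8 and C5, C4-N7 drops to a single bond, and S3-C5 drops to a single bond. The saddle point and the minima on both sides were optimised at B3LYP-D3(BJ)/def2-SVP, and every other level here is a single point on those structures. At the saddle point the reacting atoms form a ring of five atoms.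

A sceptic now has to ask how high the barrier is, and whether one level is enough to say so. What does each other level do to the number, and in which direction? The setting, unless another is named: electronic energy, B3LYP-D3(BJ)/def2-SVP, the gas phase, with a barrier measured from the separated molecules.

What does a change of basis set alone do? From B3LYP-D3(BJ)/def2-SVP to B3LYP-D3(BJ)/6-31G(d)//B3LYP-D3(BJ)/def2-SVP the barrier, counted from the separated molecules, moves by 0.3 kcal/mol: the two values count as about the same; both barriers are in electronic energy in the gas phase. And a change of functional and basis set at once? From B3LYP-D3(BJ)/def2-SVP to M06-2X/6-311+G(d,p)//B3LYP-D3(BJ)/def2-SVP the barrier, counted from the separated molecules, rises by 3.8 kcal/mol; both barriers are in electronic energy in the gas phase. What of that second functional on a different basis set? From B3LYP-D3(BJ)/def2-SVP to M06-2X/6-31G(d)//B3LYP-D3(BJ)/def2-SVP the barrier, counted from the separated molecules, rises by 1.8 kcal/mol; both barriers are in electronic energy in the gas phase. What does a third functional do on the basis set of the geometry? From B3LYP-D3(BJ)/def2-SVP to PBE0-D3(BJ)/def2-SVP//B3LYP-D3(BJ)/def2-SVP the barrier, counted from the separated molecules, falls by 1.2 kcal/mol; both barriers are in electronic energy in the gas phase. And a fourth, with a basis set of its own? From B3LYP-D3(BJ)/def2-SVP to ωB97X-D/6-311+G(d,p)//B3LYP-D3(BJ)/def2-SVP the barrier, counted from the separated molecules, rises by 6.7 kcal/mol; both barriers are in electronic energy in the gas phase.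

Those are differences, and the sceptic still wants the heights themselves, in the same order of levels. One set of structures, the saddle point and the minima on both sides as optimised at B3LYP-D3(BJ)/def2-SVP, gives a barrier in electronic energy above the separated molecules in the gas phase of 3.3 kcal/mol at B3LYP-D3(BJ)/def2-SVP, 3.0 kcal/mol at B3LYP-D3(BJ)/6-31G(d), 7.1 kcal/mol at M06-2X/6-311+G(d,p), 5.1 kcal/mol at M06-2X/6-31G(d), 2.1 kcal/mol at PBE0-D3(BJ)/def2-SVP and 10.0 kcal/mol at ωB97X-D/6-311+G(d,p).

What remains is the energy of the whole step, product against reactants, again level by level. The level of the geometry gives a -25.6 kcal/mol reaction energy at B3LYP-D3(BJ)/def2-SVP in the gas phase, in electronic energy, between the separate, relaxed molecules of the two sides, and the change of basis set alone gives a -27.8 kcal/mol reaction energy at B3LYP-D3(BJ)/6-31G(d)//B3LYP-D3(BJ)/def2-SVP in the gas phase, in electronic energy, between the separate, relaxed molecules of the two sides. Next come a -28.3 kcal/mol reaction energy at M06-2X/6-311+G(d,p)//B3LYP-D3(BJ)/def2-SVP in the gas phase, in electronic energy, between the separate, relaxed molecules of the two sides and a -31.9 kcal/mol reaction energy at M06-2X/6-31G(d)//B3LYP-D3(BJ)/def2-SVP in the gas phase, in electronic energy, between the separate, relaxed molecules of the two sides. The calculation closes the series with a -32.5 kcal/mol reaction energy at PBE0-D3(BJ)/def2-SVP//B3LYP-D3(BJ)/def2-SVP in the gas phase, in electronic energy, between the separate, relaxed molecules of the two sides and a -27.3 kcal/mol reaction energy at ωB97X-D/6-311+G(d,p)//B3LYP-D3(BJ)/def2-SVP in the gas phase, in electronic energy, between the separate, relaxed molecules of the two sides.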